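What sits on and next to the reacting atoms? The step as drawn is `[CH3:5][OH:3].C[C:6](CCC#N)=[O:1]>>[CH2:5]=[O:3].C[C@H:6](CCC#N)[OH:1]`. C5 is the carbon of the alcohol `[CH3:5][OH:3]`: it bears H5, two further hydrogens and O3, and O3 carries H3. C6 is the carbonyl carbon of `C[C:6](=[O:1])CCC#N`: it bears O1, a methyl group and a chain of two methylene units that ends in the cyano group.

Which bonds change? H5-C6 and H3-O1 form, while H5-C5 and O3-H3 break. C5-O3 rises to a double bond and C6-O1 drops to a single bond. The step drawn here, read from left to right, is an uncatalysed transfer of two hydrogens from an alcohol to a carbonyl group.

How high should the climb be? The forecaster reasoned that the transfer would be intrinsically difficult with no metal or Lewis acid to bridge the two oxygens. It reasoned that C5 would be only weakly activated. It thought the methyl group and the alkyl chain would donate electron density and leave C6 weakly electrophilic. It expected little assistance from a proton passing between two oxygens of similar basicity. The forecaster pictured a saddle point with much partial charge separation.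

How should the two sides balance? The forecaster reasoned that oxidising the alcohol would cost more than reducing the ketone would gain. It mistakenly thought a carbon-oxygen double bond carrying two alkyl groups would be less stable relative to its alcohol than one carrying only hydrogens, when in fact alkyl groups make it more stable. The step should end uphill.

How high is the climb in the calculation? Unless something else is named, an energy here is an electronic energy at ωB97M-V/def2-TZVP on geometries from B3LYP-D3(BJ)/def2-SVP in the gas phase, and a barrier is counted from the separated molecules. The calculation finds a barrier of 32.6 kcal/mol in electronic energy above the separated molecules at ωB97M-V/def2-TZVP//B3LYP-D3(BJ)/def2-SVP in the gas phase for this saddle point. The blind forecast of 48.0 kcal/mol for the barrier in electronic energy above the separated molecules at ωB97M-V/def2-TZVP//B3LYP-D3(BJ)/def2-SVP in the gas phase came out 15.4 kcal/mol too high.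

What do other levels make of the same geometries? The barrier in electronic energy above the separated molecules in the gas phase, always with the saddle point and the minima on both sides as optimised at B3LYP-D3(BJ)/def2-SVP, comes to 23.3 kcal/mol at B3LYP-D3(BJ)/def2-SVP, 28.8 kcal/mol at B3LYP-D3(BJ)/def2-TZVP, 31.9 kcal/mol at ωB97X-D/6-311+G(d,p) and 32.6 kcal/mol at ωB97M-V/def2-TZVP. Of the shifts against the geometry's own level, going from B3LYP-D3(BJ)/def2-SVP to B3LYP-D3(BJ)/def2-TZVP//B3LYP-D3(BJ)/def2-SVP, in electronic energy in the gas phase, raises the barrier, counted from the separated molecules, by 5.5 kcal/mol. Likewise, going from B3LYP-D3(BJ)/def2-SVP to ωB97X-D/6-311+G(d,p)//B3LYP-D3(BJ)/def2-SVP, in electronic energy in the gas phase, raises the barrier, counted from the separated molecules, by 8.6 kcal/mol.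

What happens to the barrier in a continuum medium? Going from the gas phase to a conductor-like polarizable continuum model of acetonitrile at B3LYP-D3(BJ)/def2-SVP, in electronic energy, raises the barrier, counted from the separated molecules, by 3.4 kcal/mol. Next, going from the gas phase to the SMD (solvation model based on density) continuum model of acetonitrile at B3LYP-D3(BJ)/def2-SVP, in electronic energy, raises the barrier, counted from the separated molecules, by 2.5 kcal/mol. Then, going from the gas phase to a conductor-like polarizable continuum model of toluene at B3LYP-D3(BJ)/def2-SVP, in electronic energy, raises the barrier, counted from the separated molecules, by 2.0 kcal/mol. Finally, going from the gas phase to the SMD (solvation model based on density) continuum model of toluene at B3LYP-D3(BJ)/def2-SVP, in electronic energy, raises the barrier, counted from the separated molecules, by 1.5 kcal/mol.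

Where does the step lead? The path closes with a reaction energy of 7.0 kcal/mol in electronic energy between the minima at the two ends of the path at ωB97M-V/def2-TZVP//B3LYP-D3(BJ)/def2-SVP in the gas phase. Beside it stands a reaction energy of 8.4 kcal/mol in electronic energy between the minima at the two ends of the path at B3LYP-D3(BJ)/def2-SVP in the gas phase. The calculation also holds a reaction energy of 7.7 kcal/mol in electronic energy between the separate, relaxed molecules of the two sides at ωB97M-V/def2-TZVP//B3LYP-D3(BJ)/def2-SVP in the gas phase. The blind forecast of 10.0 kcal/mol for the reaction energy in electronic energy between the separate, relaxed molecules of the two sides at ωB97M-V/def2-TZVP//B3LYP-D3(BJ)/def2-SVP in the gas phase came out 2.3 kcal/mol too high.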